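The forecaster could see the structures, the bonds that change, the level and the medium, and it could see no number of the calculation. What stands on the page is this step: `COc1cs[c:4]([N:6]=[N+:3]=[N-:2])[n:7]1>>COc1cs[c:4]2[n:6][n:3][n:2][n:7]12`. As drawn, from left to right, this step is an azide-tetrazole ring closure.

Start with the drawing. The reactant carries a five-membered ring of three carbons, one sulfur and one nitrogen. A methoxy group sits on the carbon next to N7. C4 of that ring bears the azide chain N6, N3, N2, with N2 at its free end. The new bond is N7-N2, and no bond on the drawing breaks. The product has a second five-membered ring, of one carbon and four nitrogens, fused to the first. What do we need to ask next? How high the climb is, how long the new bond is at the saddle point, and where that saddle point lies along the path.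

The forecaster reasoned that the lone pair of N7 would attack N2. It expected the price of the step to lie in bending the azide chain and in bringing N7 and N2 together. The forecaster argued that the methoxy group should make the lone pair of N7 more available. It thought the ring sulfur should help as well. The forecaster judged that these effects should ease the closure, but it also judged that the cost of bending should still set the height of the barrier. The forecaster assumed a nearly thermoneutral to mildly exothermic step, and it concluded that the transition state should be central, roughly midway along the path. It expected N7-N2 at the saddle point to lie between the open contact of the reactant and the finished bond of the product.

Now the calculation. What exactly is being counted? Barriers are counted from the minimum at the reactant end of the path; unless something else is named they are given in electronic energy, in the gas phase, at ωB97M-V/def2-TZVP//B3LYP-D3(BJ)/def2-SVP. How do the two ends of the path compare? The calculation sets them apart by a 3.9 kcal/mol reaction energy in electronic energy between the minima at the two ends of the path at ωB97M-V/def2-TZVP//B3LYP-D3(BJ)/def2-SVP in the gas phase. At this level the step is uphill, above the nearly thermoneutral to mildly exothermic range that the forecaster assumed. Does the path pause on the way? The path runs in one stage. And how high is the climb? The calculation gives a 23.5 kcal/mol barrier in electronic energy above the minimum at the reactant end of the path at ωB97M-V/def2-TZVP//B3LYP-D3(BJ)/def2-SVP in the gas phase. The blind forecast of 21.0 kcal/mol for the barrier in electronic energy above the minimum at the reactant end of the path at ωB97M-V/def2-TZVP//B3LYP-D3(BJ)/def2-SVP in the gas phase lies 2.5 kcal/mol under the calculated value.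

Next comes the distance between the two atoms that meet. The optimised structures have an N7-N2 distance of 1.35 Å at the product end of the path and an N7-N2 distance of 1.90 Å at the transition state. The forecast of 1.95 Å for N7-N2 is 0.05 Å longer than the calculated value and counts as a hit.

A distance leaves the electrons open, and they need a scale. By bond order is meant the Wiberg bond order in the IAO basis, by charge the IAO charge, at B3LYP-D3(BJ)/def2-SVP. What do the two atoms of the new bond carry? The ring nitrogen has a charge of -0.37 e on N7 at the reactant end of the path and a charge of -0.24 e on N7 at the transition state. The free end of the chain has a charge of -0.12 e on N2 at the reactant end of the path and a charge of -0.06 e on N2 at the transition state. How far has the new bond come? The saddle point has N7-N2 with a bond order of 0.52, and N7-N2 has covered 43% of the way to its product bond order. The other three bonds on the list stand at C4-N6 with a bond order of 1.25, N3-N2 with a bond order of 2.04 and C4-N7 with a bond order of 1.41. The blind forecast that the transition state would be central holds: this is a central transition state.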